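`C[C@H:7]1[CH:1]=[C:5](C2CCC2)[CH2:3][C:6](=O)[O:4]1`

Start with the groups on the ring atoms. C7 carries a methyl group and one hydrogen, is a stereocentre as drawn, and is bonded to the ring oxygen O4 on one side and to the alkene carbon C1 on the other. C1 carries one hydrogen and is doubly bonded to C5. C5 carries a cyclobutyl group, attached through one carbon of that small ring, and its other ring neighbour is C3, a methylene carbon with two hydrogens. C3 is bonded to C6, the carbonyl carbon, which holds its carbonyl oxygen and O4. The whole molecule is `C[C@H:7]1[CH:1]=[C:5](C2CCC2)[CH2:3][C:6](=O)[O:4]1`: a six-membered ring that holds an ester group and one carbon-carbon double bond.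

In this step the ring comes apart at two places. C3-C6 breaks, and C7-O4 breaks. O4-C6 rises to a double bond, and this gives carbon dioxide, `O=[C:6]=[O:4]`, with C6 as its central carbon and the old carbonyl oxygen as its second oxygen. In the four-carbon piece that remains, C3-C5 rises to a double bond and C1-C7 rises to a double bond, while C5-C1 drops to a single bond.

That piece is the diene `C/[CH:7]=[CH:1]/[C:5](C1CCC1)=[CH2:3]`. The methyl group stays on C7, and the stereocentre at C7 is gone in the product, where C7 is an alkene carbon with its methyl group and one hydrogen. C1 keeps its hydrogen and links the two double bonds. The cyclobutyl group stays on C5 with its ring intact, and C3 is now a methylene end with its two hydrogens.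

For this reaction's class there is a card, counted over 53 reactions that we computed ourselves; as drawn, each is a retro-hetero-Diels-Alder loss of carbon dioxide from a 3,6-dihydro-2-pyranone to a diene, and each has a path that joins its two ends; all of them are computed here along the path that forms the new stereogenic double bond in the (E) form, and start from a 3,6-dihydro-2-pyranone with groups at position 6 and on the double bond. Energies are electronic energies at ωB97M-V/def2-TZVP//B3LYP-D3(BJ)/def2-SVP in the gas phase; a barrier counts from the minimum at the reactant end of the path. Eight of ten barriers of the card lie between 36.3 kcal/mol and 50.2 kcal/mol; the median is 40.6 kcal/mol. As an estimate for a member left out, the median of the others has a mean absolute error of 4.9 kcal/mol; for 21% of the members it lies within two kcal/mol. The card's estimate for this reaction, made without it, comes to 40.7 kcal/mol. Computed for this reaction itself, the barrier is 38.7 kcal/mol. Among the card's barriers this one lies inside the span that holds eight of ten. The estimate is 2.0 kcal/mol too high; this miss is smaller than the card's mean error, 4.9 kcal/mol. At the saddle point, C3-C6 measures 1.69 Å to 1.81 Å in eight of ten of the card's reactions, 1.74 Å by the card's estimate and 1.71 Å in the calculation; C7-O4 measures 2.20 Å to 2.26 Å in eight of ten of the card's reactions, 2.23 Å by the card's estimate and 2.24 Å in the calculation. The saddle point is central, judged by how far the bond changes have come.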